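Which bonds have to be made, and which have to change, in `CCC/[CH:7]=[CH:5]/[CH:9]=[CH:1]\[CH:6]=[CH2:3]>>CCC[C@H:7]1[CH2:3][CH:6]=[CH:1][CH:9]=[CH:5]1`? One new single bond is needed, C3-C7, and no bond breaks. The remaining five bonds on the way to the ring all stay in place as links between the same atoms and change only in order.

The step drawn here, read from left to right, is a 6 pi electrocyclic ring closure.

What is the starting molecule? It is `CCC/[CH:7]=[CH:5]/[CH:9]=[CH:1]\[CH:6]=[CH2:3]`, an open-chain conjugated triene. Its unsaturated stretch runs C3, C6, C1, C9, C5, C7. Three double bonds lie along this stretch: C3-C6, C1-C9 and C5-C7. They are linked by the single bonds C6-C1 and C9-C5.

What does the product look like? It is `CCC[C@H:7]1[CH2:3][CH:6]=[CH:1][CH:9]=[CH:5]1`, a cyclohexadiene carrying one propyl group. The carbocycle has six members. Read around the ring, its atoms are C7, C3, C6, C1, C9 and C5, and C5 closes back onto C7.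

How does each bond get from one structure to the other? C3-C7 forms and closes the ring. C3-C6 drops to a single bond, as do C1-C9 and C5-C7. C6-C1 rises to a double bond, and C9-C5 rises to a double bond. Three double bonds go in and two come out, and the new ring bond makes up the difference.

What do the two atoms of the new bond carry? C3 is a methylene end with two hydrogens and no substituent. C7 carries one hydrogen and the propyl group, which is the sole substituent of the whole chain. The neighbours C6 and C5 each carry one hydrogen, and so do C1 and C9. The molecule holds carbon and hydrogen alone.

How is the chain drawn? C1-C9 is a cis double bond, with C6 and C5 on the same side of it. C5-C7 is a trans double bond, with the propyl group and C9 on opposite sides. The reactant has no stereocentre. In the product, C7 is a saturated stereocentre bearing the propyl group, one hydrogen, C3 and C5, and C3 is a ring methylene.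

Energies are electronic, at B3LYP-D3(BJ)/def2-SVP in the gas phase, counted from the minimum at the reactant end of the path; how far a bond has come means the share made of its change in Wiberg bond order between the path's two ends. This step's barrier is 19.7 kcal/mol and its reaction energy -22.8 kcal/mol. The saddle point in numbers: C3-C7 2.27 Å (bond order 0.42).

At the saddle point the forming bond has come 41% of its way; its class, 174 steps computed alike, has a median of 40%, with eight of ten from 37% to 41%: this step lies at the upper edge of that span, within a point of its end. Of these steps the half with a reaction energy of -22.7 kcal/mol or under has its saddle points at a median of 41%, the other half at 39%: 2 points apart, the more downhill half the further along, but step by step the tie is weak (a correlation of -0.45 between reaction energy and progress; short of -0.50): in this class the two halves do not part clearly; this step is of the more downhill half. Its class beside two others computed alike, in the order of their median reaction energies; each gives that median and the median of how far the bonds have come at the saddle points: 1,461 steps of the kind a 1,3-dipolar cycloaddition of a nitrile oxide to an alkene: -34.6 kcal/mol, 26%; this step's own class, 174 steps: -22.7 kcal/mol, 40%; 152 steps of the kind a [1,5]-sigmatropic shift of a silyl group around a cyclopentadiene ring: +1.4 kcal/mol, 51%. Within 3 points of the median of this step's class: there lie eight of ten or more of its steps, and so much a next step of the class has to allow for. At the more reliable ωB97M-V/def2-TZVP the median reaction energy for the 1,3-dipolar cycloaddition of a nitrile oxide to an alkene would be about -45 kcal/mol in place of -34.6 kcal/mol.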